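`C[Si-:7](C)[S@@H+:2]CCc1cc(F)cc(F)c1>>C[SiH:7](C)[S:2]CCc1cc(F)cc(F)c1`

`C[Si-:7](C)[S@@H+:2]CCc1ccccc1F>>C[SiH:7](C)[S:2]CCc1ccccc1F`

The two reactions drawn here belong to one class: read from left to right, each is a shift of a hydrogen from sulfur to silicon in the Lewis adduct of a silylene with a single thiol molecule, the second half of the insertion into the S-H bond, computed in the gas phase.

What stays the same in the 3,5-difluorophenyl member and the 2-fluorophenyl member is the reacting core. Each reactant has a silicon atom, Si7, that carries two methyl groups and a formal negative charge and is bonded to a sulfur atom, S2. S2 carries a formal positive charge and holds three substituents: Si7, the hydrogen H2 and a chain of two methylene groups that ends in a benzene ring. In both reactions the Si7-H2 bond forms and the S2-H2 bond breaks. Si7 and S2 remain joined as drawn, and both are neutral in the product. Each product is a neutral silane: Si7 holds two methyl groups, the former H2 and S2, and S2 holds Si7 and the chain. The one change between the members is the aryl group at the end of the chain. The 3,5-difluorophenyl member has fluorine on two ring carbons, each separated by one ring carbon from the carbon that bears the chain. The 2-fluorophenyl member has a single fluorine, on the ring carbon adjacent to the one that bears the chain. This aryl group stands neither on an atom whose bonds change nor on a neighbour of one: the two methylene carbons lie between its ring and S2.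

A gap is called only where it is larger than 1.0 kcal/mol; both levels use one set of geometries, optimised at B3LYP-D3(BJ)/def2-SVP; every barrier below is an electronic energy in the gas phase; for either member a barrier is the height above the reactant at its lowest located minimum. The 3,5-difluorophenyl member's barrier stands at 12.8 kcal/mol and the 2-fluorophenyl member's at 13.9 kcal/mol at M06-2X/def2-TZVP: the two lie 1.1 kcal/mol apart, and the 3,5-difluorophenyl member has the lower barrier. At ωB97M-V/def2-TZVP one finds a barrier of 13.6 kcal/mol for the 3,5-difluorophenyl member and of 14.7 kcal/mol for the 2-fluorophenyl member: the 3,5-difluorophenyl member has the lower barrier, by 1.1 kcal/mol. Between M06-2X/def2-TZVP and ωB97M-V/def2-TZVP the two barriers move by +0.8 kcal/mol (the 3,5-difluorophenyl member) and +0.8 kcal/mol (the 2-fluorophenyl member); the gap, the 2-fluorophenyl member's barrier less the 3,5-difluorophenyl member's, stays at +1.1 kcal/mol: unchanged to the tenth. Among 123 counted pairs that 117 reactions of the class form, the median size of a barrier's move is 1.1 kcal/mol, that of a gap's move 0.1 kcal/mol; 0.3 kcal/mol or less is the move of eight gaps in ten; of the 61 pairs whose gap is called at M06-2X/def2-TZVP, the order at ωB97M-V/def2-TZVP is the same in 57, the reverse in none and too close to call in 4; this pair is among those counted. With a further pair of the class in view, the gap at ωB97M-V/def2-TZVP is usually found within 0.3 kcal/mol of the gap at M06-2X/def2-TZVP; against a gap's 0.1 kcal/mol, a barrier's own median move is 1.1 kcal/mol: twice as much or more; these numbers leave aside how near either level comes to the truth. The gap of this pair moves by 0.0 kcal/mol, which lies within the 0.3 kcal/mol that covers eight cases of ten; the 3,5-difluorophenyl member has the lower barrier at M06-2X/def2-TZVP and at ωB97M-V/def2-TZVP alike: the order holds.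

How often such an estimate holds was counted on some computed cases of the class; for further cases it may hold less often.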